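`C[CH3:2].N[C:9](O)=[O:3]`

Four atoms make up the ring at the saddle point, C2, H2, O3 and C9, in the reaction `C[CH3:2].N[C:9](O)=[O:3]>>C[CH2:2][C:9](N)(O)[OH:3]`. The steps of one class all share one pattern of changing bonds between the same elements; in this step a carbon-carbon bond forms, a hydrogen-oxygen bond forms, a carbon-hydrogen bond breaks and a carbon-oxygen double bond becomes a single bond; the members are steps that start from two molecules, taken from a public data set and computed anew. For the class it counts which bonds change and which of them share an atom, nothing else in the molecules; no member has more than 10 non-hydrogen atoms. One molecule is ethane, two carbons joined by a single bond: C2 bears a methyl group, H2 and two further hydrogens. The partner is carbamic acid, a single carbon, C9, bearing an amino group, a hydroxyl group and O3 through a double bond. No atom in either molecule carries a formal charge. On the ethane side the reacting bond is C2-H2, which breaks. On the acid side the reacting bond is the double bond C9-O3, which drops to a single bond. Each end of that double bond takes up a new partner: C2-C9 forms at the carbon and H2-O3 forms at the oxygen. The product is a single molecule with no double bond anywhere. C2 now bears the methyl group, two hydrogens and C9, and C9 bears C2, the amino group and two hydroxyl groups, one of them the new one built from O3 and H2. One level throughout, B3LYP-D3(BJ)/def2-SVP, gas phase, geometries and harmonic frequencies included; in this class two molecules meet at the saddle point; each barrier is taken from the separated molecules. The zero-point energy is the vibrational energy left at absolute zero; the saddle point's share less the starting point's is added to the electronic barrier. For this step the calculation gives 79.7 kcal/mol in electronic energy and 77.4 kcal/mol with zero-point energy: its correction is -2.3 kcal/mol. Counted over 86 of the class's steps, the correction has a median of -2.0 kcal/mol; the middle four fifths reach from -2.9 kcal/mol to -1.0 kcal/mol; the step told here lies inside that range. For a further step of the class: its electronic barrier less 2.0 kcal/mol, margin 1.0 kcal/mol: enough in at least four of five counted steps. Checked on this step itself: 77.7 kcal/mol from the rule, 77.4 kcal/mol from the calculation, a distance of 0.3 kcal/mol, inside the margin.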